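`CCC(=O)[CH2:7][c:8]1[n:1][o:2][c:5](=O)[o:6]1`

Left side of the arrow, atom by atom. The ring has five members. Its atoms are C8, N1, O2, C5 and O6. C5 carries a carbonyl oxygen outside the ring and is flanked by O2 and O6. C8 is the ring carbon between N1 and O6, and it carries the methylene carbon C7. C7 in turn sits next to a ketone carbonyl, with an ethyl group on the other side of that carbonyl. N1 has ring neighbours alone, C8 and O2. The whole thing as drawn: `CCC(=O)[CH2:7][c:8]1[n:1][o:2][c:5](=O)[o:6]1>>CCC(=O)[CH2:7][N:1]=[C:8]=[O:6].O=[C:5]=[O:2]`. The step drawn here, read from left to right, is a loss of carbon dioxide from a dioxazolone to an isocyanate (the Lossen type).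

Reading the labels across the arrow: C7-N1 forms, C7-C8 breaks, N1-O2 breaks and C5-O6 breaks. C8-O6 rises to a double bond, and O2-C5 rises to a double bond too. So C7 has to leave C8 and end up on N1, two atoms that are neighbours in the ring. C8 keeps N1 and O6, and C5 leaves with O2 and its carbonyl oxygen as carbon dioxide. The ketone carbonyl and the ethyl group look the same on both sides of the arrow.

Before any numbers: what follows is electronic energy at B3LYP-D3(BJ)/def2-SVP in the gas phase wherever nothing else is named, with each barrier counted from the minimum at the reactant end of the path. By bond order is meant the Wiberg bond order in the IAO basis, by charge the IAO charge.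

The bonds to watch are C5-O6 and N1-O2, the two that hold C5 and O2 to the rest of the ring. In the calculation, 3% into the stretch of the path in which the bonds change, the electronic energy at B3LYP-D3(BJ)/def2-SVP in the gas phase stands at 8.5 kcal/mol above the minimum at the reactant end of the path; C7-N1 is 2.41 Å long (bond order 0.01), C7-C8 is 1.51 Å long (1.00), N1-O2 is 1.46 Å long (0.94), C5-O6 is 1.58 Å long (0.77).

Where does the transition state lie? The transition state lies at 39% of the stretch of the path in which the bonds change. Computed, the climb comes out as a barrier in electronic energy above the minimum at the reactant end of the path at B3LYP-D3(BJ)/def2-SVP in the gas phase that comes to 37.7 kcal/mol. Right beside it stands a barrier in electronic energy above the minimum at the reactant end of the path at ωB97M-V/def2-TZVP//B3LYP-D3(BJ)/def2-SVP in the gas phase that comes to 41.7 kcal/mol.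

How far have the bonds come at the transition state? The four forming and breaking bonds have made 45% of their change in bond order at the transition state, on average: by that measure (under 40% early, over 60% late) it is central; where it lies on the way, in per cent of the stretch, is another measure.

Do the bonds change together or one after the other? Along the path C5-O6 changes before C7-N1, and along the path N1-O2 changes before C7-C8.

Where do the ring bonds C5-O6 and N1-O2 reach their midpoint? C5-O6 is half changed at 18% of the stretch of the path in which the bonds change, and N1-O2 is half changed at 32% of that stretch. And the two bonds at C7? C7-C8 is half changed at 63% of that stretch, and C7-N1 is half changed at 68% of that stretch. The path has a single stage.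

Back to C7, the atom passing from C8 to N1. Along the computed path, 49% into the stretch of the path in which the bonds change, the electronic energy at B3LYP-D3(BJ)/def2-SVP in the gas phase stands at 35.7 kcal/mol above the minimum at the reactant end of the path; C7-N1 is 2.12 Å long (bond order 0.25), C7-C8 is 1.60 Å long (0.73), N1-O2 is 2.07 Å long (0.18), C5-O6 is 2.33 Å long (0.09). The point at 49% of that stretch is not the path's end: its energy stands 79.5 kcal/mol above the minimum at the product end of the path. The calculation gives a reaction energy in electronic energy between the minima at the two ends of the path at B3LYP-D3(BJ)/def2-SVP in the gas phase that comes to -43.8 kcal/mol.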